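`[Rh+2:1]<-1<-2<-3<-4(<-[n:2]5c(nc(N[C@H](C)C6CC6)nc5-c5nc(OC)cc[cH:3]5)N[C@H](C)C5CC5)([O:4]C(=[O:5])C(C)(C)C)<-[cH]5[cH]1[cH]2[cH]3[cH-]45`

The organic partner is a triazine with amino side chains, each ending in a cyclopropyl group, and a methoxypyridine ring, and it sits on Rh1 through the triazine nitrogen N2. Here is the step: `[Rh+2:1]<-1<-2<-3<-4(<-[n:2]5c(nc(N[C@H](C)C6CC6)nc5-c5nc(OC)cc[cH:3]5)N[C@H](C)C5CC5)([O:4]C(=[O:5])C(C)(C)C)<-[cH]5[cH]1[cH]2[cH]3[cH-]45>>[Rh+2:1]<-1<-2<-3<-45(<-[cH]6[cH]1[cH]4[cH-]3[cH]26)(<-[O:4]=C([OH:5])C(C)(C)C)<-[n:2]1c(N[C@@H](C2CC2)C)nc(nc1-c1[c:3]5ccc(n1)OC)N[C@H](C)C1CC1`

The source of the structures and energies is OrbMol v2, which is a neural network potential. What else sits on the metal? At the start Rh1 bears cyclopentadienyl and pivalate. The drawing omits it, but at the start C3 is in contact with Rh1. The drawing shows a metalation of an aromatic carbon by rhodium, with the proton passed to a bound carboxylate. As drawn, Rh1-C3 and H3-O5 form, and C3-H3 breaks. This is a single step of the cycle, from a complex treated as formed. Opening the carboxylate chelate comes before this step and is not in the barrier.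

The forecaster had the kind of step, the drawing and a short note on the start, and no number. It reasoned that C3 already touched the metal and that O5 pointed freely towards H3, so much of the cost of bringing the ring edge in had been paid, including displacing the other carboxylate oxygen and turning both rings towards a common plane. What remained, it thought, was mainly the stretching of C3-H3 as O5 took the proton. It judged the cationic rhodium electrophilic under its bare cyclopentadienyl ring, the pivalate a strong base, and H3 fairly acidic on an electron-poor pyridine, with the methoxy group too far away to matter much, and all of this pointed to a low barrier. Against that it set the amino side chain beside N2, which crowded the metal and resisted planarising the forming metallacycle. For the end it weighed a strong rhodium-aryl bond and a chelate against trading ion pairing for a weaker hold on a neutral acid, and it settled on a result just downhill, helped by a hydrogen bond from the acid. It pictured the saddle point as roughly central for the proton, with Rh1-C3 already near its final length.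

What did the calculation find? OrbMol v2 approximates ωB97M-V/def2-TZVPD; a small network trained at that level on similar steps corrected its electronic energies. The system bears a single positive charge, and no counterion was included. The scale is gas-phase electronic energy, from the starting form. The step asks for a climb of 9.2 kcal/mol to the saddle point. One initial conformer stands behind the barrier. The forecast of 12.0 kcal/mol for the barrier proved 2.8 kcal/mol too high. The electronic energies hold no zero-point energy, while a hydrogen moves in this step. And where does the path end? The end lies 7.9 kcal/mol below the start. For end minus start the forecast was -2.0 kcal/mol, 5.9 kcal/mol too high.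

Watch the proton first. C3-H3 is 1.08 Å before the step and 1.29 Å at the saddle point. The guess of 1.35 Å for C3-H3 at the saddle was 0.06 Å too long. At the saddle point H3-O5 is 1.36 Å, after the step 0.98 Å. The angle C3-H3-O5 measures 171° in the transition structure. What about the atoms that stay on the metal? Rh1-N2 stands at 2.08 Å at the saddle point, against 2.08 Å before the step and 2.07 Å after the step. Before the step Rh1-O4 is 2.03 Å, at the transition state 2.07 Å, after the step 2.14 Å. The angle N2-Rh1-C3 is 77° in the transition structure and 78° after the step. At the saddle point the angle O4-Rh1-C3 comes to 100°. And the new bond to carbon? Rh1-C3 passes from 2.41 Å through 2.17 Å at the transition state to 2.03 Å. The guess of 2.19 Å for Rh1-C3 at the saddle point was 0.02 Å too long.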